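Bonds to make and break, by their labels, in `C[C:3](N)=[CH2:6].C[C:7](=O)[NH2:4]>>C[C:7](=O)[C:3](C)(N)[CH2:6][NH2:4]`: C7-C3 and N4-C6 to make, C7-N4 to break. In this step, as in every member of its class, a carbon-carbon bond forms, a carbon-nitrogen bond forms, a carbon-nitrogen bond breaks and a carbon-carbon double bond becomes a single bond; the members are steps that start from two molecules, all from a public data set and recomputed here. The class takes in which changing bonds share an atom and leaves out all else in a structure; in size the members go up to 10 non-hydrogen atoms.

One molecule, `[CH2:6]=[C:3](C)N`, is an enamine: C3 and C6 are joined by the double bond, C3 carries a methyl group and an amino group, and C6 is a methylene end with two hydrogens. The other, `C[C:7]([NH2:4])=O`, is acetamide: C7 is the carbonyl carbon, with a methyl group and a doubly bonded oxygen on it, and N4 is the amide nitrogen, joined to C7 and carrying two hydrogens. C7-N4 breaks, which takes the nitrogen off the carbonyl carbon, and C3-C6 drops to a single bond. At the saddle point the reacting atoms C7, C3, C6 and N4 form a ring of four atoms. The product `C[C:7](=O)[C:3](C)(N)[CH2:6][NH2:4]` has two new bonds: C7-C3 turns C7 into a ketone carbon and gives C3 four non-hydrogen neighbours, namely C7, C6, a methyl carbon and the amino nitrogen, while N4-C6 puts an amino group on the methylene carbon C6.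

Gas phase, electronic energies, barriers from the separated molecules; the geometries come from B3LYP-D3(BJ)/def2-SVP. 68.0 kcal/mol at B3LYP/def2-SVP, 60.6 kcal/mol at B3LYP-D3(BJ)/def2-SVP: this step's barrier moves by -7.4 kcal/mol between the two. Of its class 217 steps are computed alike: for them that move has a median of -7.1 kcal/mol, and eight of ten lie between -9.3 kcal/mol and -5.9 kcal/mol: this step lies inside that span. For a next step computed alike expect the barrier at B3LYP-D3(BJ)/def2-SVP within 2.2 kcal/mol of its barrier at B3LYP/def2-SVP plus the class's median: eight of ten or more of the counted steps lay inside. This step's own two misses: 7.4 kcal/mol with nothing added, 0.3 kcal/mol with the median added (60.9 kcal/mol against 60.6 kcal/mol); the second is within the allowance. The 217 steps counted include this step.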